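Which groups sit on the reacting atoms? Take the allyl member as drawn: `C=CC[N+:5](=[CH2:3])[O-:2].COC[C:1]#[C:6]C>>C=CC[N:5]1[CH2:3][C:6](C)=[C:1](COC)[O:2]1`. C3 is a bare methylene end carrying two hydrogens, and it is double-bonded to N5. N5 carries the positive formal charge and the allyl group, and O2 on the same nitrogen carries the negative one. The alkyne `C[C:6]#[C:1]COC` has a methyl group on C6 and a methoxymethyl group on C1, and this partner stays the same in all four members.

What must happen to these atoms? C3-C6 forms and O2-C1 forms, so the two ends of the dipole add across the alkyne. C3-N5 drops to a single bond, and the triple bond C6-C1 ends up double. The reacting atoms form a ring of five atoms at the transition state in every member. The product `C=CC[N:5]1[CH2:3][C:6](C)=[C:1](COC)[O:2]1` carries a five-membered ring made of C3, C6, C1, O2 and N5.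

What differs from member to member? Only the group on N5, which stands in the ring between C3 and O2 and takes no new bond itself. Next to the allyl nitrone `C=CC[N+:5](=[CH2:3])[O-:2]` stand `[CH2:3]=[N+:5]([O-:2])c1ccccc1` with a phenyl group, `[CH2:3]=[N+:5]([O-:2])CC(=O)OC` with a (methoxycarbonyl)methyl group and `[CH2:3]=[N+:5]([O-:2])C1CC1` with a cyclopropyl group. As drawn they fall into two pairs. In the allyl and (methoxycarbonyl)methyl members a methylene carbon stands on N5, and it links the nitrogen to a carbon-carbon double bond in one case and to the ester group in the other. In the phenyl and cyclopropyl members a ring carbon stands directly on N5, in a six-membered ring and a three-membered ring respectively.

What should that group do to the barrier? The forecaster reasoned that the nitrone would act as the electrophilic partner toward this alkyne. It reasoned that groups pulling electron density away from the nitrogen should lower the barrier. It expected that groups conjugating with the dipole would cost energy, since that delocalisation should be lost on the way to the transition state. The forecaster expected that the (methoxycarbonyl)methyl group would give the lowest barrier through the pull of its carbonyl. The allyl group should come next as an electronically neutral handle. The cyclopropyl group should come third, because it was expected to donate through its bent ring bonds into the nitrogen. The forecaster expected that the phenyl group would give the highest barrier, because its conjugation with the nitrone would be given up as the nitrogen pyramidalised.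

How high are the barriers in the calculation? For all that comes now, energies are given in electronic energy at ωB97M-V/def2-TZVP//B3LYP-D3(BJ)/def2-SVP in the gas phase and a barrier is counted from the separated molecules, unless something else is named.

The blind forecast that the barriers would rise in the order the (methoxycarbonyl)methyl member, the allyl member, the cyclopropyl member and the phenyl member does not hold: in rising order of the barrier in electronic energy above the separated molecules at ωB97M-V/def2-TZVP//B3LYP-D3(BJ)/def2-SVP in the gas phase: the (methoxycarbonyl)methyl member, 9.8 kcal/mol, and the phenyl member, 10.4 kcal/mol, about the same; the allyl member, 12.5 kcal/mol; the cyclopropyl member, 14.2 kcal/mol. The series covers a range of 4.4 kcal/mol between the lowest and the highest value of the barrier in electronic energy above the separated molecules at ωB97M-V/def2-TZVP//B3LYP-D3(BJ)/def2-SVP in the gas phase in the series.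

What does the whole step yield in energy? From reactants to product, in rising order of the reaction energy in electronic energy between the separate, relaxed molecules of the two sides at ωB97M-V/def2-TZVP//B3LYP-D3(BJ)/def2-SVP in the gas phase: the (methoxycarbonyl)methyl member, -53.9 kcal/mol; the phenyl member, -52.6 kcal/mol; the allyl member, -50.5 kcal/mol, and the cyclopropyl member, -50.2 kcal/mol, about the same.

Does the reaction energy go along with the barrier here?

Among the four members, in every pair that differs in both, the lower barrier in electronic energy above the separated molecules at ωB97M-V/def2-TZVP//B3LYP-D3(BJ)/def2-SVP in the gas phase goes with the lower reaction energy between the separate, relaxed molecules of the two sides; in one further pair the barrier differs though the reaction energy does not.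

How far apart do the reacting atoms stand at the transition state? For the carbon end of the dipole, in rising order of the length of C3-C6 at the transition state: the cyclopropyl member, 2.12 Å; the allyl member, 2.16 Å, and the (methoxycarbonyl)methyl member, 2.17 Å, and the phenyl member, 2.18 Å, about the same. For the oxygen end, in rising order of the length of O2-C1 at the transition state: the (methoxycarbonyl)methyl member, 2.17 Å, and the allyl member, 2.17 Å, and the cyclopropyl member, 2.17 Å, about the same; the phenyl member, 2.21 Å.

For the next question, bond orders are Wiberg bond orders in the IAO basis, at B3LYP-D3(BJ)/def2-SVP. How far have the two new bonds come at this point? On average the two forming bonds stand at 31% of their change in bond order at the transition state of the allyl member, and on average the two forming bonds stand at 29% of their change in bond order at the transition state of the phenyl member. On average the two forming bonds stand at 31% of their change in bond order at the transition state of the (methoxycarbonyl)methyl member, and on average the two forming bonds stand at 33% of their change in bond order at the transition state of the cyclopropyl member. Put in one word, the transition state is early in all four members.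

How evenly do the two new bonds move? The calculation gives a synchronicity of 0.88 at the transition state of the allyl member and a synchronicity of 0.85 at the transition state of the phenyl member. Beside these stand a synchronicity of 0.88 at the transition state of the (methoxycarbonyl)methyl member and a synchronicity of 0.85 at the transition state of the cyclopropyl member.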